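Notes to self, starting from the drawing: `C1C[N+:1]([O-:2])=[CH:7]C1.C[C:4]#[C:3]C1OCCO1>>C[C:4]1=[C:3](C2OCCO2)[C@@H:7]2CCC[N:1]2[O:2]1`. C7 is the ring carbon of the nitrone that bears one hydrogen, and it is double-bonded to N1. N1 carries the positive charge and O2, the oxygen on N1, the negative one. On the alkyne, C3 bears the dioxolanyl group and C4 bears a methyl group. Two bonds form, C7-C3 and O2-C4. C7-N1 drops to a single bond, and C3-C4 goes from triple to double as drawn.

As drawn, from left to right, this step is a 1,3-dipolar cycloaddition of a nitrone to an alkyne.

The forecaster judged that the dioxolanyl group gave the alkyne no strong activation. It expected the bending at both alkyne carbons to cost energy. It expected the fixed geometry of the cyclic nitrone to help somewhat. The forecaster expected the step to run downhill because a triple bond and a polar nitrogen-oxygen bond would be traded for two new sigma bonds and a carbon-carbon double bond, but it was mistaken about the nitrogen-oxygen bond, which stays: the nitrone gives up its carbon-nitrogen pi bond instead.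

So how high is the barrier? One convention first: unless something else is named, barriers are counted from the complex of the two partners and given in electronic energy, in the gas phase, at ωB97M-V/def2-TZVP//B3LYP-D3(BJ)/def2-SVP. The calculation places the saddle point at a barrier of 17.6 kcal/mol above the complex of the two partners, in electronic energy at ωB97M-V/def2-TZVP//B3LYP-D3(BJ)/def2-SVP in the gas phase. The blind forecast of 15.5 kcal/mol for the barrier in electronic energy above the complex of the two partners at ωB97M-V/def2-TZVP//B3LYP-D3(BJ)/def2-SVP in the gas phase proved 2.1 kcal/mol too low.

Now the kinds of energy, one at a time. With zero-point energy included, the saddle point stands at a barrier of 17.8 kcal/mol above the complex of the two partners, in electronic energy with zero-point energy at ωB97M-V/def2-TZVP//B3LYP-D3(BJ)/def2-SVP in the gas phase.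

The enthalpy of activation is the heat content of the saddle point minus that of the starting minimum, with zero-point and thermal terms included. Enthalpy gives a barrier of 16.9 kcal/mol above the complex of the two partners, in enthalpy at ωB97M-V/def2-TZVP//B3LYP-D3(BJ)/def2-SVP in the gas phase. Harmonic free energy comes to a barrier of 20.4 kcal/mol above the complex of the two partners, in free energy (harmonic, 1 atm) at ωB97M-V/def2-TZVP//B3LYP-D3(BJ)/def2-SVP in the gas phase. Changing the standard state brings a barrier of 20.4 kcal/mol above the complex of the two partners, in free energy (harmonic, 1 M) at ωB97M-V/def2-TZVP//B3LYP-D3(BJ)/def2-SVP in the gas phase. The low-mode treatment gives a barrier of 19.3 kcal/mol above the complex of the two partners, in free energy (low modes after Grimme, 1 atm) at ωB97M-V/def2-TZVP//B3LYP-D3(BJ)/def2-SVP in the gas phase. With that treatment and the other standard state, the entry is a barrier of 19.3 kcal/mol above the complex of the two partners, in free energy (low modes after Grimme, 1 M) at ωB97M-V/def2-TZVP//B3LYP-D3(BJ)/def2-SVP in the gas phase.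

Next, the levels: one set of structures, the saddle point and the minima on both sides as optimised at B3LYP-D3(BJ)/def2-SVP, gives a barrier in electronic energy above the complex of the two partners in the gas phase of 15.5 kcal/mol at B3LYP-D3(BJ)/def2-SVP, 17.8 kcal/mol at B3LYP-D3(BJ)/def2-TZVP, 17.7 kcal/mol at M06-2X/6-311+G(d,p), 15.8 kcal/mol at PBE0-D3(BJ)/def2-TZVP and 17.6 kcal/mol at ωB97M-V/def2-TZVP. Each one then goes against the geometry's own level. First, with B3LYP-D3(BJ)/def2-SVP as the reference, B3LYP-D3(BJ)/def2-TZVP//B3LYP-D3(BJ)/def2-SVP gives a barrier, counted from the complex of the two partners, that is 2.3 kcal/mol higher, in electronic energy in the gas phase. Second, with B3LYP-D3(BJ)/def2-SVP as the reference, M06-2X/6-311+G(d,p)//B3LYP-D3(BJ)/def2-SVP gives a barrier, counted from the complex of the two partners, that is 2.2 kcal/mol higher, in electronic energy in the gas phase. Third, with B3LYP-D3(BJ)/def2-SVP as the reference, PBE0-D3(BJ)/def2-TZVP//B3LYP-D3(BJ)/def2-SVP moves the barrier, counted from the complex of the two partners, by no more than 0.3 kcal/mol, in electronic energy in the gas phase: the two values count as about the same.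

Continuum media come last, in two pairs. At B3LYP-D3(BJ)/def2-SVP, in electronic energy, a conductor-like polarizable continuum model of acetonitrile in place of the gas phase raises the barrier, counted from the complex of the two partners, by 1.8 kcal/mol, and at B3LYP-D3(BJ)/def2-SVP, in electronic energy, the SMD (solvation model based on density) continuum model of acetonitrile in place of the gas phase raises the barrier, counted from the complex of the two partners, by 2.0 kcal/mol. Then the other medium: at B3LYP-D3(BJ)/def2-SVP, in electronic energy, a conductor-like polarizable continuum model of toluene in place of the gas phase moves the barrier, counted from the complex of the two partners, by 0.9 kcal/mol: the two values count as about the same, and at B3LYP-D3(BJ)/def2-SVP, in electronic energy, the SMD (solvation model based on density) continuum model of toluene in place of the gas phase raises the barrier, counted from the complex of the two partners, by 1.3 kcal/mol.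

Where does the step lead? The path closes with a -45.7 kcal/mol reaction energy between the minima at the two ends of the path, in electronic energy at ωB97M-V/def2-TZVP//B3LYP-D3(BJ)/def2-SVP in the gas phase. The blind forecast of -42.0 kcal/mol for the reaction energy in electronic energy between the minima at the two ends of the path at ωB97M-V/def2-TZVP//B3LYP-D3(BJ)/def2-SVP in the gas phase proved 3.7 kcal/mol too high. The geometry's own level has a -42.7 kcal/mol reaction energy between the minima at the two ends of the path, in electronic energy at B3LYP-D3(BJ)/def2-SVP in the gas phase.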